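The reactant `COC(=O)[c:12]1[cH:11][cH:5][cH:4][c:1]([O:6][CH2:7][CH:2]=[CH2:8])[cH:13]1` is a benzene ring that bears an allyloxy group on C1 and a methyl ester group on C12. The ether oxygen O6 links C1 to the methylene carbon C7, which is joined to C2, and C2 is drawn with a double bond to the terminal carbon C8. C4 is a ring carbon next to C1 and carries a hydrogen atom. C13 lies between C1 and C12, so the ester group stands neither on C1 nor on C4. In the product `COC(=O)[C:12]1=[CH:13][C:1](=[O:6])[C@@H:4]([CH2:8][CH:2]=[CH2:7])[CH:5]=[CH:11]1` the allyl group sits on C4, which has four different neighbours and is a stereocentre. C4-C8 forms and O6-C7 breaks. C1-O6 rises to a double bond, and so does C7-C2, while C2-C8 drops to a single bond. The atoms C1, O6, C7, C2, C8 and C4 make up the ring of six at the transition state, which has the chair shape.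

The forecaster reasoned that this shift of the allyl group would pass over one saddle point with no intermediate. It reasoned that giving up the benzene ring should make the climb costly. The forecaster thought the ester group would add something to the climb, and it thought that the ester group would leave the mechanism unchanged. The forecaster expected the carbon-oxygen bond to be stretched at the top while the new carbon-carbon bond would still be long, so it expected the cleavage to come ahead of the closure. It reasoned that the new carbonyl group should partly repay the cost of the ring, so the saddle point should stand near the middle of the path.

Two conventions are needed to follow the path. For the energies, barriers are counted from the minimum at the reactant end of the path; unless something else is named they are given in electronic energy, in the gas phase, at B3LYP-D3(BJ)/def2-SVP. For the bonds, the bond orders are of Wiberg's kind, in the IAO basis. Near the reactant end the things to look at are the gap from C8 to C4 and the ether bond: at 4% of the stretch of the path in which the bonds change the electronic energy at B3LYP-D3(BJ)/def2-SVP in the gas phase is 13.6 kcal/mol above the minimum at the reactant end of the path, with C4-C8 at 2.60 Å (bond order 0.05), O6-C7 at 1.50 Å (0.87). The next question is how high the top of the path lies. The calculation finds a 35.1 kcal/mol barrier in electronic energy above the minimum at the reactant end of the path at B3LYP-D3(BJ)/def2-SVP in the gas phase. On the same geometry the second method yields a 40.7 kcal/mol barrier in electronic energy above the minimum at the reactant end of the path at ωB97M-V/def2-TZVP//B3LYP-D3(BJ)/def2-SVP in the gas phase. On the height, the blind forecast of 33.0 kcal/mol for the barrier in electronic energy above the minimum at the reactant end of the path at B3LYP-D3(BJ)/def2-SVP in the gas phase lies 2.1 kcal/mol under the calculated value. Where along the bond changes does this top stand? The blind forecast that the transition state would be central holds: judged by how far the bond changes have come, the transition state is central. Now the sequence of the two bonds. The forecast that O6-C7 would change before C4-C8 along the path holds: along the path C4-C8 lags behind O6-C7. As to the number of stages, the forecast that the path would run in one stage holds: the path runs in one stage. What remains is the product end, where the same two distances are read again: at 96% of the stretch of the path in which the bonds change the electronic energy at B3LYP-D3(BJ)/def2-SVP in the gas phase is 21.6 kcal/mol above the minimum at the reactant end of the path, with C4-C8 at 1.66 Å (bond order 0.86), O6-C7 at 2.49 Å (0.04).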